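In `C[C:4]1=[CH:6][C@@:2]2(CO)[N:7]=[N:8][C@@H:10]1[N:3]=[N:11]2>>C[c:4]1[cH:10][n:8][n:7][c:2](CO)[cH:6]1.[N:3]#[N:11]`, the bonds that have to go are C2-N11 and N3-C10, and no two atoms that start unbonded end up bonded. The step drawn here, read from left to right, is a retro-Diels-Alder loss of dinitrogen from the bicyclic adduct of an azine and an alkyne. The starting material `C[C:4]1=[CH:6][C@:2]2(CO)[N:11]=[N:3][C@H:10]1[N:8]=[N:7]2` is a cage with two bridgehead carbons, C2 and C10, linked by three bridges of two atoms each. One bridge is C6 and C4, joined by a carbon-carbon double bond; the second is N7 and N8, joined by a nitrogen-nitrogen double bond; the third is N11 and N3, joined the same way. Bridgehead C2 carries a hydroxymethyl group and C10 a hydrogen, while C4 carries a methyl group and C6 a hydrogen. Two molecules stand on the product side. One is dinitrogen, `[N:3]#[N:11]`, made of N3 and N11, whose double bond becomes a triple bond. The other is the pyridazine `C[c:4]1[cH:10][n:8][n:7][c:2](CO)[cH:6]1`, a six-membered ring. Its ring runs through C2, C6, C4, C10, N8 and N7. C2-N7, C2-C6, C10-N8 and C10-C4, single bonds in the cage, gain double-bond character in this ring. N8-N7 and C6-C4, double bonds in the cage, lose double-bond character. Both levels are run on one set of geometries, from B3LYP-D3(BJ)/def2-SVP; reaction energies are differences between the separate, relaxed molecules of the two sides; the energies are electronic, in the gas phase. This step's reaction energy reads -58.4 kcal/mol at B3LYP-D3(BJ)/def2-SVP and -62.7 kcal/mol at B3LYP-D3(BJ)/def2-TZVP, a shift of -4.3 kcal/mol. Among the 54 steps counted for this class, shifts run from -4.8 kcal/mol to -4.0 kcal/mol in eight cases of ten, with a median of -4.2 kcal/mol; among those counted, this step lies inside that span. As to a further step of the class, the class's rule gives that step's reaction energy at B3LYP-D3(BJ)/def2-TZVP as the one at B3LYP-D3(BJ)/def2-SVP less 4.2 kcal/mol, with a margin of 0.6 kcal/mol (how far that span reaches from its median); it is the shift's spread that the margin measures: how near either level comes to the true value is another matter. Applied to this step, the rule turns -58.4 kcal/mol into -62.6 kcal/mol (less 4.2 kcal/mol), where B3LYP-D3(BJ)/def2-TZVP gives -62.7 kcal/mol; the two values lie 0.1 kcal/mol apart, inside the margin; the rule aside, 4.3 kcal/mol separates the value at B3LYP-D3(BJ)/def2-SVP from the value at B3LYP-D3(BJ)/def2-TZVP.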